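`CC(C)[C:8](=[CH2:3])[CH2:6][O:2][S@:9](C)=O>>CC(C)[C:8]([CH2:3][S:9](C)(=O)=[O:2])=[CH2:6]`

`C[Si](C)(C)[C:8](=[CH2:3])[CH2:6][O:2][S@@:9](C)=O>>C[Si](C)(C)[C:8]([CH2:3][S:9](C)(=O)=[O:2])=[CH2:6]`

Each of the two reactions drawn here, read from left to right, is a [2,3] rearrangement of an allyl sulfinate to an allyl sulfone.

One group separates the two structures: the isopropyl member bears an isopropyl group on C8, and the trimethylsilyl member bears a trimethylsilyl group there, attached through its silicon atom. Each reactant is built on a three-carbon allyl unit. C8 is its central carbon, joined by a double bond to the terminal methylene carbon C3 and by a single bond to the second methylene carbon C6. C6 carries O2, and O2 is bonded to the sulfur atom S9, which also holds a methyl group and a further oxygen atom. In both reactions the new bond C3-S9 forms and C6-O2 breaks. C3-C8 drops to a single bond, while C8-C6 and O2-S9 each rise to a double bond. The changed group stands on an atom that is an end of neither C3-S9 nor C6-O2: C8 is bonded directly to C3 and to C6, the two carbons at which those bonds change. Each product is an allyl sulfone, with S9 bearing C3, the methyl group and two oxygen atoms, and with C6 as the new terminal methylene carbon. The isopropyl or trimethylsilyl group remains on C8.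

Gaps of 1.0 kcal/mol or less are left uncalled; both members' barriers are counted from the reactant at its lowest located minimum; the energies at both levels rest on the geometries optimised at B3LYP-D3(BJ)/def2-SVP; every barrier below is an electronic energy in the gas phase.

The barriers at B3LYP-D3(BJ)/def2-SVP are 34.9 kcal/mol for the isopropyl member and 33.7 kcal/mol for the trimethylsilyl member: the two lie 1.2 kcal/mol apart, and the trimethylsilyl member has the lower barrier.

At B3LYP-D3(BJ)/def2-TZVP, the isopropyl member has a barrier of 28.3 kcal/mol and the trimethylsilyl member one of 27.0 kcal/mol: the two lie 1.3 kcal/mol apart, and the trimethylsilyl member has the lower barrier.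

Going from B3LYP-D3(BJ)/def2-SVP to B3LYP-D3(BJ)/def2-TZVP, the barrier of the isopropyl member moves by -6.6 kcal/mol, that of the trimethylsilyl member by -6.7 kcal/mol; the gap, the trimethylsilyl member's barrier less the isopropyl member's, goes from -1.2 kcal/mol to -1.3 kcal/mol: a move of 0.1 kcal/mol.

Taking the counted pairs of the class together, 69 pairs of 54 reactions, the median size of a barrier's move is 6.5 kcal/mol, that of a gap's move 0.7 kcal/mol; 1.1 kcal/mol or less is the move of eight gaps in ten; where the gap is called at B3LYP-D3(BJ)/def2-SVP, in 43 pairs, the order holds at B3LYP-D3(BJ)/def2-TZVP in 33, turns in none and is too close to call in 10; this pair is among those counted.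

With a further pair of the class in view, the estimate of the gap at B3LYP-D3(BJ)/def2-TZVP is the gap at B3LYP-D3(BJ)/def2-SVP, to within 1.1 kcal/mol in eight cases of ten; a barrier by itself moves by 6.5 kcal/mol in the median, at least twice as far as a gap (0.7 kcal/mol); the 1.1 kcal/mol comes from the spread of the gaps' moves and says nothing of the error of either level.

The gap of this pair moves by 0.1 kcal/mol, which lies within the 1.1 kcal/mol that covers eight cases of ten; and the order stands: the lower barrier is the trimethylsilyl member's at B3LYP-D3(BJ)/def2-SVP and at B3LYP-D3(BJ)/def2-TZVP.

How often such an estimate holds was counted on some computed cases of the class; for further cases it may hold less often.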